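What sits on the reacting atoms of `C/[N:3]=[CH:6]/[CH:7]=[C:4](/C(F)(F)F)[O:2][SiH:9](C)C>>C[N:3](/[CH:6]=[CH:7]\[C:4](C(F)(F)F)=[O:2])[SiH:9](C)C`? Si9 carries two methyl groups and one hydrogen and is bonded to O2. O2 is bonded to C4, and C4 also bears the trifluoromethyl group. N3 carries a methyl group and is double-bonded to C6.

As drawn, from left to right, this step is a 1,5-shift of a silyl group from oxygen to nitrogen.

As drawn, N3-Si9 forms and O2-Si9 breaks in the same step. C6-C7 rises to a double bond, C4-O2 rises to a double bond, N3-C6 drops to a single bond and C7-C4 drops to a single bond.

What might such a shift cost? The forecaster pictured silicon as five-coordinate on the way, bonded partly to both oxygen and nitrogen. The forecaster reasoned that this arrangement should be reasonably accessible with so small a silyl group. The forecaster assumed that O2 and N3 would already be held near one another.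

And the balance of the two ends? The forecaster reasoned that a silicon-oxygen bond should be stronger than a silicon-nitrogen bond. That alone would count against the product. The forecaster argued that the trifluoromethyl group should weaken the bond from oxygen to silicon. It reasoned that the carbonyl bond and the donation from nitrogen into the trifluoroacetyl carbonyl should favour the product. The forecaster concluded that the step should run mildly downhill.

What has to be fixed before any number can mean something? Energies are given in electronic energy at ωB97M-V/def2-TZVP//B3LYP-D3(BJ)/def2-SVP in the gas phase, unless something else is named, and a barrier is counted from the reactant at its lowest located minimum.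

How high is the climb, then? The calculation gives a 5.3 kcal/mol barrier in electronic energy above the reactant at its lowest located minimum at ωB97M-V/def2-TZVP//B3LYP-D3(BJ)/def2-SVP in the gas phase. The blind forecast of 24.0 kcal/mol for the barrier in electronic energy above the reactant at its lowest located minimum at ωB97M-V/def2-TZVP//B3LYP-D3(BJ)/def2-SVP in the gas phase lies 18.7 kcal/mol over the calculated value.

Does the zero matter? The minimum at the reactant end of the path is a starting point of its own. That count comes to a 5.3 kcal/mol barrier in electronic energy above the minimum at the reactant end of the path at ωB97M-V/def2-TZVP//B3LYP-D3(BJ)/def2-SVP in the gas phase.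

What happens when the structures stay and the level changes? Keeping the structures of the saddle point and of the minima on both sides as B3LYP-D3(BJ)/def2-SVP gave them, the barrier in electronic energy above the reactant at its lowest located minimum in the gas phase is 4.6 kcal/mol at B3LYP-D3(BJ)/def2-SVP, 4.9 kcal/mol at B3LYP-D3(BJ)/6-31G(d), 2.2 kcal/mol at PBE0-D3(BJ)/def2-SVP and 5.3 kcal/mol at ωB97M-V/def2-TZVP. Each figure can also be set against the level of the geometry. Set against B3LYP-D3(BJ)/def2-SVP, B3LYP-D3(BJ)/6-31G(d)//B3LYP-D3(BJ)/def2-SVP moves the barrier, counted from the reactant at its lowest located minimum, by 0.3 kcal/mol, which counts as about the same, both in electronic energy in the gas phase. Set against B3LYP-D3(BJ)/def2-SVP, PBE0-D3(BJ)/def2-SVP//B3LYP-D3(BJ)/def2-SVP lowers the barrier, counted from the reactant at its lowest located minimum, by 2.4 kcal/mol, both in electronic energy in the gas phase.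

What does a surrounding medium do to the count? Take one polar case first: going from the gas phase to a conductor-like polarizable continuum model of acetonitrile at B3LYP-D3(BJ)/def2-SVP, in electronic energy, lowers the barrier, counted from the reactant at its lowest located minimum, by 1.3 kcal/mol. A second model of that solvent has its own figure: going from the gas phase to the SMD (solvation model based on density) continuum model of acetonitrile at B3LYP-D3(BJ)/def2-SVP, in electronic energy, lowers the barrier, counted from the reactant at its lowest located minimum, by 1.6 kcal/mol. The other solvent comes next: going from the gas phase to a conductor-like polarizable continuum model of toluene at B3LYP-D3(BJ)/def2-SVP, in electronic energy, moves the barrier, counted from the reactant at its lowest located minimum, by 0.7 kcal/mol, which counts as about the same. Its second model remains: going from the gas phase to the SMD (solvation model based on density) continuum model of toluene at B3LYP-D3(BJ)/def2-SVP, in electronic energy, moves the barrier, counted from the reactant at its lowest located minimum, by 0.7 kcal/mol, which counts as about the same.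

Where does the step lead? The path ends with a reaction energy of 1.4 kcal/mol in electronic energy between the minima at the two ends of the path at ωB97M-V/def2-TZVP//B3LYP-D3(BJ)/def2-SVP in the gas phase. The geometry's own level has a reaction energy of -0.3 kcal/mol in electronic energy between the minima at the two ends of the path at B3LYP-D3(BJ)/def2-SVP in the gas phase. The two sides show a reaction energy of 1.4 kcal/mol in electronic energy between the separate, relaxed molecules of the two sides at ωB97M-V/def2-TZVP//B3LYP-D3(BJ)/def2-SVP in the gas phase. The blind forecast of -3.0 kcal/mol for the reaction energy in electronic energy between the separate, relaxed molecules of the two sides at ωB97M-V/def2-TZVP//B3LYP-D3(BJ)/def2-SVP in the gas phase lies 4.4 kcal/mol under the calculated value.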